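A: In `C[Si](C)(C)Oc1ccc[n:3][c:7]1[N:5]=[N+:8]=[N-:4]>>C[Si](C)(C)Oc1ccc[n:3]2[c:7]1[n:5][n:8][n:4]2`, N3-N4 has to form, and that is the one new bond. N3 is the ring nitrogen, and N4 is the terminal nitrogen of the azide chain N5, N8, N4 that stands on C7.

B: And what has to break?

A: As drawn, no bond is lost outright. C7-N5 gains double-bond character. N3 and C7 are neighbours in the six-membered ring, so the new bond closes a second ring through N5 and N8.

B: What does the drawn product look like, then?

A: It has a five-membered ring of four nitrogens and one carbon, fused to the six-membered ring. The silyl ether stays where it was, on the carbon next to C7. As drawn, from left to right, this step is an azide-tetrazole ring closure.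

B: Where was the geometry found?

A: The saddle point and the minima on both sides were optimised at B3LYP-D3(BJ)/def2-SVP in the gas phase. Every other level here is a single point on those geometries.

B: Then two things are open. How high is the barrier at that level, and how far does the number differ at B3LYP-D3(BJ)/def2-TZVP and at ωB97X-D/6-311+G(d,p)?

A: For the energies, what follows is electronic energy at B3LYP-D3(BJ)/def2-SVP in the gas phase wherever nothing else is named, with each barrier counted from the reactant at its lowest located minimum.

B: Begin with the same functional in another basis set.

A: Going from B3LYP-D3(BJ)/def2-SVP to B3LYP-D3(BJ)/def2-TZVP//B3LYP-D3(BJ)/def2-SVP, in electronic energy in the gas phase, moves the barrier, counted from the reactant at its lowest located minimum, by 0.9 kcal/mol, which counts as about the same.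

B: And the level with another functional and another basis set?

A: Going from B3LYP-D3(BJ)/def2-SVP to ωB97X-D/6-311+G(d,p)//B3LYP-D3(BJ)/def2-SVP, in electronic energy in the gas phase, raises the barrier, counted from the reactant at its lowest located minimum, by 1.6 kcal/mol.

B: How high are the barriers themselves?

A: The barrier in electronic energy above the reactant at its lowest located minimum in the gas phase, always with the saddle point and the minima on both sides as optimised at B3LYP-D3(BJ)/def2-SVP, comes to 18.0 kcal/mol at B3LYP-D3(BJ)/def2-SVP, 18.9 kcal/mol at B3LYP-D3(BJ)/def2-TZVP and 19.5 kcal/mol at ωB97X-D/6-311+G(d,p).

B: Now the two ends of the step, open azide against closed ring.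

A: For the closure the calculation has a reaction energy in electronic energy between the separate, relaxed molecules of the two sides at B3LYP-D3(BJ)/def2-SVP in the gas phase that comes to -2.6 kcal/mol.

B: And with the other basis set?

A: Here the closure shows a reaction energy in electronic energy between the separate, relaxed molecules of the two sides at B3LYP-D3(BJ)/def2-TZVP//B3LYP-D3(BJ)/def2-SVP in the gas phase that comes to -1.7 kcal/mol.

B: And the third of the levels?

A: That one brings a reaction energy in electronic energy between the separate, relaxed molecules of the two sides at ωB97X-D/6-311+G(d,p)//B3LYP-D3(BJ)/def2-SVP in the gas phase that comes to -6.4 kcal/mol.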